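`COC(=O)[N:5]=[N+:2]=[N-:3].CC/[CH:4]=[CH:1]/C`

How can one saddle point have several barriers, and which number belongs to which kind of energy?

The ring in which the bonds change has five atoms, N5, N2 and N3 of the azide and C4 and C1 of the alkene, in the reaction `COC(=O)[N:5]=[N+:2]=[N-:3].CC/[CH:4]=[CH:1]/C>>CC[C@H:4]1[N:5](C(=O)OC)[N:2]=[N:3][C@@H:1]1C`. The step drawn here, read from left to right, is a 1,3-dipolar cycloaddition of an azide to an alkene. N5 carries the methoxycarbonyl group. N5-C4 and N3-C1 are the two new bonds, and they close the ring. C4-C1 drops to a single bond, and N5-N2 drops to a single bond as well.

So much can be read off the structures. What remains open is the height of the climb. How high is it in bare electronic energy? What becomes of the figure in other kinds of energy? And what becomes of it when the same geometries go to other levels of theory?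

Let us start with a convention: unless something else is named, an energy here is an electronic energy at ωB97M-V/def2-TZVP on geometries from B3LYP-D3(BJ)/def2-SVP in the gas phase and a barrier is counted from the separated molecules. On that footing the calculation gives a 20.4 kcal/mol barrier above the separated molecules, in electronic energy at ωB97M-V/def2-TZVP//B3LYP-D3(BJ)/def2-SVP in the gas phase.

Now we walk through the kinds of energy, one at a time. With zero-point energy included, the saddle point has a 21.4 kcal/mol barrier above the separated molecules, in electronic energy with zero-point energy at ωB97M-V/def2-TZVP//B3LYP-D3(BJ)/def2-SVP in the gas phase. Enthalpy comes next, and for it the calculation finds a 21.0 kcal/mol barrier above the separated molecules, in enthalpy at ωB97M-V/def2-TZVP//B3LYP-D3(BJ)/def2-SVP in the gas phase. Free energy is the next kind, and here the saddle point has a 33.6 kcal/mol barrier above the separated molecules, in free energy (harmonic, 1 atm) at ωB97M-V/def2-TZVP//B3LYP-D3(BJ)/def2-SVP in the gas phase. The same comparison can be made at the level of the geometries, where the barrier, counted from the separated molecules, rises by 13.2 kcal/mol when free energy (harmonic, 1 atm) takes the place of electronic energy at B3LYP-D3(BJ)/def2-SVP in the gas phase.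

Next comes the treatment of the soft vibrations. The treatment of low modes after Grimme gives each vibration an entropy between that of a harmonic oscillator and that of a free rotor, nearer the rotor the softer the vibration, while zero-point energy and enthalpy stay harmonic. With that treatment the saddle point has a 34.6 kcal/mol barrier above the separated molecules, in free energy (low modes after Grimme, 1 atm) at ωB97M-V/def2-TZVP//B3LYP-D3(BJ)/def2-SVP in the gas phase. Last comes the standard state. Changing it turns the harmonic figure into a 31.7 kcal/mol barrier above the separated molecules, in free energy (harmonic, 1 M) at ωB97M-V/def2-TZVP//B3LYP-D3(BJ)/def2-SVP in the gas phase, and the figure with low modes after Grimme into a 32.7 kcal/mol barrier above the separated molecules, in free energy (low modes after Grimme, 1 M) at ωB97M-V/def2-TZVP//B3LYP-D3(BJ)/def2-SVP in the gas phase.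

Up to here the level of theory stayed put, and the kind of energy changed. Now the structures stay and the level of theory changes. Keeping the structures of the saddle point and of the minima on both sides as B3LYP-D3(BJ)/def2-SVP gave them, the barrier in electronic energy above the separated molecules in the gas phase is 13.0 kcal/mol at B3LYP-D3(BJ)/def2-SVP, 16.9 kcal/mol at B3LYP-D3(BJ)/def2-TZVP, 17.6 kcal/mol at M06-2X/6-31G(d), 22.1 kcal/mol at ωB97X-D/def2-TZVP and 20.4 kcal/mol at ωB97M-V/def2-TZVP. Taken one at a time, going from B3LYP-D3(BJ)/def2-SVP to B3LYP-D3(BJ)/def2-TZVP//B3LYP-D3(BJ)/def2-SVP, in electronic energy in the gas phase, raises the barrier, counted from the separated molecules, by 3.9 kcal/mol. Likewise, going from B3LYP-D3(BJ)/def2-SVP to M06-2X/6-31G(d)//B3LYP-D3(BJ)/def2-SVP, in electronic energy in the gas phase, raises the barrier, counted from the separated molecules, by 4.6 kcal/mol. In the same way, going from B3LYP-D3(BJ)/def2-SVP to ωB97X-D/def2-TZVP//B3LYP-D3(BJ)/def2-SVP, in electronic energy in the gas phase, raises the barrier, counted from the separated molecules, by 9.1 kcal/mol.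

Where does the step lead? The product is `CC[C@@H:4]1[C@@H:1](C)[N:3]=[N:2][N:5]1C(=O)OC`, a ring of five atoms with the methyl group on C1 and the ethyl group on C4. The path has a reaction energy that comes to -25.6 kcal/mol between the minima at the two ends of the path, in electronic energy at B3LYP-D3(BJ)/def2-SVP in the gas phase. The calculation also gives a reaction energy that comes to -30.5 kcal/mol between the minima at the two ends of the path, in electronic energy at ωB97M-V/def2-TZVP//B3LYP-D3(BJ)/def2-SVP in the gas phase.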